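`C[N+:1](=[CH2:5])[N-:8]C(=O)C(F)(F)F.CC(=O)[C:2](C)=[CH2:7]>>CC(=O)[C@@:2]1(C)[CH2:5][N:1](C)[N:8](C(=O)C(F)(F)F)[CH2:7]1`

`C[N+:1](=[CH2:5])[N-:8]C(=O)C(F)(F)F.CS(=O)(=O)[C:2](C)=[CH2:7]>>CS(=O)(=O)[C@:2]1(C)[CH2:5][N:1](C)[N:8](C(=O)C(F)(F)F)[CH2:7]1`

As drawn, from left to right, either reaction is a 1,3-dipolar cycloaddition of an azomethine imine to an alkene.

What stays the same in the acetyl member and the methylsulfonyl member: the azomethine imine. N1 bears a methyl group and a formal positive charge, and it has a double bond to the methylene carbon C5. N1 is also bonded to N8, which bears a formal negative charge and the trifluoroacetyl group. The alkene frame is shared too: a terminal methylene carbon, C7, has a double bond to C2, and C2 carries a methyl group.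

Bond changes, same for both members: two bonds form, C5-C2 and N8-C7. C5-N1 drops to a single bond, and C2-C7 drops to a single bond. Nothing leaves either molecule.

The one changed group is the remaining substituent on C2: an acetyl group in the acetyl member, attached through its carbonyl carbon, and a methylsulfonyl group in the methylsulfonyl member, attached through sulfur. So the change sits directly on a reacting atom, at one end of the new bond C5-C2.

Each product is a neutral, saturated five-membered ring with two adjacent nitrogens. Going round it: C2, C5, N1, N8, C7, back to C2. N1 keeps its methyl group and N8 its trifluoroacetyl group, while C2 carries its methyl group and the changed group.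

The geometries come from B3LYP-D3(BJ)/def2-SVP for both levels; the kind of energy and the medium stay the same throughout: electronic energy, in the gas phase; the zero of both barriers is the separated molecules; gaps of 1.0 kcal/mol or less are left uncalled.

For the acetyl member the barrier at M06-2X/def2-TZVP is 9.1 kcal/mol, for the methylsulfonyl member it is 5.5 kcal/mol: the methylsulfonyl member has the lower barrier, by 3.6 kcal/mol.

The acetyl member's barrier stands at 8.4 kcal/mol and the methylsulfonyl member's at 4.7 kcal/mol at ωB97M-V/def2-TZVP, a gap of 3.7 kcal/mol with the methylsulfonyl member as the lower.

The acetyl member's barrier moves by -0.7 kcal/mol from M06-2X/def2-TZVP to ωB97M-V/def2-TZVP, the methylsulfonyl member's by -0.8 kcal/mol: the gap (the methylsulfonyl member's barrier less the acetyl member's) goes from -3.6 kcal/mol to -3.7 kcal/mol and so moves by 0.1 kcal/mol.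

For the 242 pairs counted in this class, which 267 reactions make up, a single barrier moves by a median of 0.7 kcal/mol, the gap of a pair by a median of 0.2 kcal/mol, signs left aside; eight of ten gaps stay within 0.4 kcal/mol; of the 189 pairs with a called gap at M06-2X/def2-TZVP the order is the same at ωB97M-V/def2-TZVP for 182, the other way round for none and too close to call for 7; the class's count takes in this pair too.

As for a further pair of this class, take the gap at M06-2X/def2-TZVP as the estimate of the gap at ωB97M-V/def2-TZVP, usually to within 0.4 kcal/mol; against a gap's 0.2 kcal/mol, a barrier's own median move is 0.7 kcal/mol: twice as much or more; how true either level is lies outside these numbers.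

Worked on this pair: a move of 0.1 kcal/mol, within the allowance of 0.4 kcal/mol; the pair's order holds: the methylsulfonyl member has the lower barrier at M06-2X/def2-TZVP and at ωB97M-V/def2-TZVP.

How often such an estimate holds was counted on some computed cases of the class; for further cases it may hold less often.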